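Let us start with what is drawn. The reactant `F/[CH:7]=[CH:2]/[O:4][CH2:5][CH:1]=[CH2:9]` is an allyl vinyl ether: O4 joins the vinyl carbon C2 to the methylene carbon C5. A fluorine sits on C7, the outer vinyl carbon, and the far end of the allyl group is the methylene C9. Nothing else decorates the chain. To reach `F[C@H:7]([CH2:9][CH:1]=[CH2:5])[CH:2]=[O:4]`, C7-C9 forms and O4-C5 breaks. C2-O4 rises to a double bond, as does C5-C1, whereas C7-C2 drops to a single bond and so does C1-C9. The reacting atoms form a ring of six atoms at the saddle point, and the shape we look at is the boat.

What would one say before any number? The forecaster reasoned that a boat should cost more than a chair for an unsubstituted ether of this type. It reasoned that the fluorine on C7 would pull electron density from the attacking carbon and should add a further penalty. For the reaction energy, the forecaster argued that trading a carbon-carbon pi bond and a carbon-oxygen single bond for a carbonyl pi bond and a carbon-carbon single bond should be favourable. It thought that fluorine next to the new carbonyl would take something away from that gain.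

Now we need a convention: energies are given in electronic energy at ωB97M-V/def2-TZVP//B3LYP-D3(BJ)/def2-SVP in the gas phase, unless something else is named, and a barrier is counted from the reactant at its lowest located minimum. For this saddle point we write on the board a barrier in electronic energy above the reactant at its lowest located minimum at ωB97M-V/def2-TZVP//B3LYP-D3(BJ)/def2-SVP in the gas phase that comes to 35.1 kcal/mol. On the height of the climb, the blind forecast of 35.0 kcal/mol for the barrier in electronic energy above the reactant at its lowest located minimum at ωB97M-V/def2-TZVP//B3LYP-D3(BJ)/def2-SVP in the gas phase was 0.1 kcal/mol too low, which counts as a hit. The blind forecast of -15.0 kcal/mol for the reaction energy in electronic energy between the separate, relaxed molecules of the two sides at ωB97M-V/def2-TZVP//B3LYP-D3(BJ)/def2-SVP in the gas phase was 7.1 kcal/mol too high.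

That was one number for the barrier, and we can quote others for the same saddle point. Take the kinds of energy in turn. With vibrations at their ground level, going from electronic energy to electronic energy with zero-point energy at B3LYP-D3(BJ)/def2-SVP in the gas phase lowers the barrier, counted from the reactant at its lowest located minimum, by 1.7 kcal/mol. One step on, going from electronic energy to enthalpy at B3LYP-D3(BJ)/def2-SVP in the gas phase lowers the barrier, counted from the reactant at its lowest located minimum, by 2.1 kcal/mol. With the harmonic entropy term included, the calculation yields a barrier in free energy (harmonic, 1 atm) above the reactant at its lowest located minimum at ωB97M-V/def2-TZVP//B3LYP-D3(BJ)/def2-SVP in the gas phase that comes to 34.2 kcal/mol. With the soft vibrations treated differently, going from electronic energy to free energy (low modes after Grimme, 1 atm) at B3LYP-D3(BJ)/def2-SVP in the gas phase lowers the barrier, counted from the reactant at its lowest located minimum, by 1.2 kcal/mol.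

Then the standard state. For a dissolved species the usual reference is a concentration of one mole per litre, while for a gas it is a pressure of one atmosphere. In that molar convention we obtain a barrier in free energy (low modes after Grimme, 1 M) above the reactant at its lowest located minimum at ωB97M-V/def2-TZVP//B3LYP-D3(BJ)/def2-SVP in the gas phase that comes to 33.9 kcal/mol.

Finally, where do we count from? The path itself ends in a minimum of its own on the reactant side, and counting from there we get a barrier in electronic energy above the minimum at the reactant end of the path at ωB97M-V/def2-TZVP//B3LYP-D3(BJ)/def2-SVP in the gas phase that comes to 34.5 kcal/mol.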